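How high is the barrier of this step, and what exactly does that number mean?

Begin with what is drawn: `Cl[c:1]1o[cH:4][cH:9][cH:7]1.FC[CH:6]=[O:2]>>FC[C@@H:6]1[C@@H:4]2O[C@@:1](Cl)([CH:7]=[CH:9]2)[O:2]1`. On the left, C1 of the five-membered ring `Cl[c:1]1[cH:7][cH:9][cH:4]o1` carries the chlorine and is bonded to the ring oxygen. C4 stands on the other side of that oxygen and carries a hydrogen. In `[O:2]=[CH:6]CF`, C6 is the aldehyde carbon, doubly bonded to O2, and the fluoromethyl group sits next to it.

As drawn, from left to right, this step is a hetero-Diels-Alder reaction of a diene with a heterodienophile.

Two bonds form: C4-C6 and C1-O2. C6-O2 drops to a single bond. C4-C9 and C7-C1 drop to single bonds, and C9-C7 rises to a double bond.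

The forecaster reasoned that an aldehyde would be a poor partner for such a ring. It reasoned that the ring would pay a penalty on losing its conjugation. The forecaster thought the fluoromethyl group would help by making C6 readier to accept C4. The forecaster argued that the penalty would offset much of the gain from the two new bonds. It thought the chlorine-bearing centre at C1 would give some energy back.

Now for numbers. What follows is electronic energy at ωB97M-V/def2-TZVP on geometries from B3LYP-D3(BJ)/def2-SVP in the gas phase, with each barrier counted from the separated molecules, wherever nothing else is named. The calculation gives a 20.1 kcal/mol barrier above the separated molecules, in electronic energy at ωB97M-V/def2-TZVP//B3LYP-D3(BJ)/def2-SVP in the gas phase.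

The blind forecast of 23.0 kcal/mol for the barrier in electronic energy above the separated molecules at ωB97M-V/def2-TZVP//B3LYP-D3(BJ)/def2-SVP in the gas phase lies 2.9 kcal/mol over the calculated value.

What becomes of that number on the same structures at other levels? On the geometries optimised at B3LYP-D3(BJ)/def2-SVP, the saddle point's and those of the minima on both sides, the barrier in electronic energy above the separated molecules in the gas phase comes to 17.7 kcal/mol at B3LYP-D3(BJ)/def2-SVP, 19.7 kcal/mol at M06-2X/6-311+G(d,p), 17.2 kcal/mol at PBE0-D3(BJ)/def2-TZVP, 21.4 kcal/mol at ωB97X-D/6-311+G(d,p) and 20.1 kcal/mol at ωB97M-V/def2-TZVP.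

Take the comparisons one at a time. For the first, with B3LYP-D3(BJ)/def2-SVP as the reference, M06-2X/6-311+G(d,p)//B3LYP-D3(BJ)/def2-SVP gives a barrier, counted from the separated molecules, that is 2.0 kcal/mol higher, in electronic energy in the gas phase. For the second, with B3LYP-D3(BJ)/def2-SVP as the reference, PBE0-D3(BJ)/def2-TZVP//B3LYP-D3(BJ)/def2-SVP moves the barrier, counted from the separated molecules, by no more than 0.5 kcal/mol, in electronic energy in the gas phase: the two values count as about the same. For the third, with B3LYP-D3(BJ)/def2-SVP as the reference, ωB97X-D/6-311+G(d,p)//B3LYP-D3(BJ)/def2-SVP gives a barrier, counted from the separated molecules, that is 3.7 kcal/mol higher, in electronic energy in the gas phase.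

Where does the step lead? The path closes with a reaction energy that comes to 0.0 kcal/mol between the minima at the two ends of the path, in electronic energy at ωB97M-V/def2-TZVP//B3LYP-D3(BJ)/def2-SVP in the gas phase. The same two minima show a reaction energy that comes to 6.5 kcal/mol between the minima at the two ends of the path, in electronic energy at B3LYP-D3(BJ)/def2-SVP in the gas phase. The separated molecules give a reaction energy that comes to -4.2 kcal/mol between the separate, relaxed molecules of the two sides, in electronic energy at ωB97M-V/def2-TZVP//B3LYP-D3(BJ)/def2-SVP in the gas phase.

The blind forecast of -6.0 kcal/mol for the reaction energy in electronic energy between the separate, relaxed molecules of the two sides at ωB97M-V/def2-TZVP//B3LYP-D3(BJ)/def2-SVP in the gas phase lies 1.8 kcal/mol under the calculated value and counts as a hit.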